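`C=[CH:2][N:7](C)[C:8](C)=[O:1]`

As drawn, N7 of `C=[CH:2][N:7](C)[C:8](C)=[O:1]` carries three groups: a vinyl group through C2, a methyl group, and an acetyl group through C8; the reaction reads `C=[CH:2][N:7](C)[C:8](C)=[O:1]>>C=[CH:2][O:1]/[C:8](C)=[N:7]/C`.

This step is classed by the bonds that change in it: a carbon-oxygen bond forms, a carbon-nitrogen bond breaks, a carbon-nitrogen single bond becomes a double bond and a carbon-oxygen double bond becomes a single bond; the other members are steps that start from one molecule, taken from two public data sets and computed anew, that share this pattern.

The class takes in which changing bonds share an atom and leaves out all else in a structure; in size the members go up to 10 non-hydrogen atoms.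

C8 is the carbonyl carbon of a tertiary amide: it holds O1 by a double bond and bears a methyl group. C2 is the inner carbon of the vinyl group, with one hydrogen and a double bond to an unlabelled methylene end. O1 has C8 as its sole bonded partner, and the reactant has no bond between O1 and C2. The N7-C2 bond breaks and the C2-O1 bond forms. N7-C8 rises to a double bond, and C8-O1 drops to a single bond. At the saddle point, O1, C2, N7 and C8 form a ring of four atoms. New in the product, an imidate, is the C2-O1 link: O1 now bears the vinyl group and a single bond to C8, while C8 bears a double bond to N7, whose one other substituent is the methyl group.

One level throughout, B3LYP-D3(BJ)/def2-SVP, gas phase, geometries and harmonic frequencies included; in this class one molecule passes through the saddle point; each barrier is taken from the minimum at the reactant end of the path.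

At absolute zero the vibrations still hold energy, the zero-point energy; its change up to the saddle point corrects the electronic barrier.

This step's barrier goes from 61.6 kcal/mol in electronic energy to 59.0 kcal/mol with zero-point energy: by -2.6 kcal/mol.

The class is counted over 111 steps: their median correction is -2.5 kcal/mol, and four in five of them fall between -2.8 kcal/mol and -1.6 kcal/mol; the step told here lies inside that range.

To estimate a further step of this class, take 2.5 kcal/mol off its electronic barrier and expect to be within 0.9 kcal/mol, as for at least four in five counted steps.

Here: 59.1 kcal/mol with the median correction, 59.0 kcal/mol by the calculation: 0.1 kcal/mol apart, inside the margin.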